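Which bonds change in the step below, and what barrier does it have at each of two levels of calculation? The groups at the reacting atoms are read off the drawn reaction, `Cl[C:5]([CH:6]=[C:8]=[O:10])=[O:1].C[C:9](c1ccoc1)=[O:2]>>C[C@:9]1(c2ccoc2)[O:1][C:5](Cl)=[CH:6][C:8](=[O:10])[O:2]1`. The step drawn here, read from left to right, is a [4+2] cycloaddition of an alpha-oxoketene with a carbonyl compound to a 1,3-dioxin-4-one.

The alpha-oxoketene `[O:10]=[C:8]=[CH:6][C:5](=[O:1])Cl` is a chain of three carbons. C5 carries the chlorine and the carbonyl oxygen O1. C6, in the middle of the chain, carries one hydrogen and is double-bonded to C8. C8 is the ketene carbon, with O10 double-bonded to it and nothing else beyond C6. The carbonyl compound `C[C:9](=[O:2])c1ccoc1` is a ketone. Its carbonyl carbon C9 is double-bonded to O2 and carries a methyl group and a furan ring, joined to C9 through a ring carbon that has no bond to the ring oxygen. C9 bears no hydrogen.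

The alpha-oxoketene brings the four atoms O1, C5, C6 and C8 to the reaction, and the ketone brings the two atoms C9 and O2. Two bonds form: O1-C9 joins the oxygen on C5 to the ketone carbon, and C8-O2 joins the ketene carbon to the ketone oxygen. C5-C6 rises to a double bond, while O1-C5, C6-C8 and C9-O2 each drop to a single bond. No bond breaks as drawn.

The product `C[C@@:9]1(c2ccoc2)[O:2][C:8](=[O:10])[CH:6]=[C:5](Cl)[O:1]1` holds a new six-membered ring of O1, C9, O2, C8, C6 and C5. C9 now bears O1, O2, the methyl group and the furan ring; C5 bears the chlorine and O1; C8 bears O2 and the carbonyl oxygen O10.

Electronic energies in the gas phase, barriers from the complex of the two partners; both levels on geometries from B3LYP-D3(BJ)/def2-SVP. The two molecules first bind to a complex that lies 7.4 kcal/mol below them at B3LYP-D3(BJ)/def2-SVP; the saddle point lies above that complex and 1.9 kcal/mol below the separated molecules: hence the barriers here count from the complex. The depth of the complex is no sharp number here: in a double-zeta basis close partners borrow each other's basis functions, and that lowers both the complex and the transition state by a few kcal/mol against the separated molecules. Between B3LYP-D3(BJ)/def2-SVP and ωB97M-V/def2-TZVP this step's barrier moves by +3.0 kcal/mol: from 5.5 kcal/mol to 8.5 kcal/mol. The class's own record, 248 steps computed alike: a median move of +3.2 kcal/mol, eight of ten from +2.1 kcal/mol to +3.8 kcal/mol: this step lies inside that span. In eight of ten or more of these steps the class's median, added to the barrier at B3LYP-D3(BJ)/def2-SVP, gave the barrier at ωB97M-V/def2-TZVP to within 1.1 kcal/mol: on a next step of the class computed alike allow for that much. This step's own sum, 8.7 kcal/mol, misses its barrier at ωB97M-V/def2-TZVP by 0.2 kcal/mol: within the allowance; with nothing added the two barriers lie 3.0 kcal/mol apart; this step is itself among the 248 steps counted.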